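`Br[C:9]([CH:7]=[CH2:4])=[CH2:6].[CH2:3]=[O:8]`

Which bonds have to be made and broken between C4, C6, C3 and O8 can be read from `Br[C:9]([CH:7]=[CH2:4])=[CH2:6].[CH2:3]=[O:8]>>Br[C:9]1=[CH:7][CH2:4][CH2:3][O:8][CH2:6]1`. As drawn, from left to right, this step is a hetero-Diels-Alder reaction of a diene with a heterodienophile. On the left, the diene `[CH2:4]=[CH:7][C:9](=[CH2:6])Br` is a chain of four carbons, C6, C9, C7 and C4, with double bonds at C9-C6 and C4-C7. Its partner `[CH2:3]=[O:8]` is formaldehyde, with a double bond between C3 and O8. On the right stands one molecule, `Br[C:9]1=[CH:7][CH2:4][CH2:3][O:8][CH2:6]1`, a six-membered ring of five carbons and one oxygen. C4-C3 forms, and C6-O8 forms. No two atoms come apart. C3-O8 drops to a single bond, C4-C7 drops to a single bond, and C9-C6 drops to a single bond, while C7-C9 rises to a double bond. C4, C6 and C3 each carry two hydrogens, and O8 carries none. The bromine sits on C9, an inner carbon of the diene bonded to C6. A reaction energy is the difference between the separate, relaxed molecules of the two sides; the comparison is of electronic energies in the gas phase; the geometries come from B3LYP-D3(BJ)/def2-SVP and stay the same at both levels. From B3LYP-D3(BJ)/def2-SVP to B3LYP-D3(BJ)/def2-TZVP this step's reaction energy goes from -32.8 kcal/mol to -26.6 kcal/mol; that is a shift of +6.2 kcal/mol. In this class, with 648 steps counted, the median shift is +6.6 kcal/mol and eight of ten fall between +4.2 kcal/mol and +7.8 kcal/mol; this step, one of those counted, lies inside that span. On a further step of the class, the class's rule gives that step's reaction energy at B3LYP-D3(BJ)/def2-TZVP as the one at B3LYP-D3(BJ)/def2-SVP plus 6.6 kcal/mol, with a margin of 2.4 kcal/mol, as far as that span reaches from the median; the margin tells how well the one level can stand in for the other in this class, not how accurate either is. Applied to this step, the rule turns -32.8 kcal/mol into -26.2 kcal/mol (plus 6.6 kcal/mol); the value computed at B3LYP-D3(BJ)/def2-TZVP is -26.6 kcal/mol, a gap of 0.4 kcal/mol, inside the margin.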